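In `CCO[C:2]1=[CH:4][S:5][C@@H:3]1C>>CCO/[C:2]([CH:4]=[S:5])=[CH:3]\C`, an ethoxy group sits on C2 and a methyl group on C3, a stereocentre that also bears one hydrogen. The step drawn here, read from left to right, is a four-electron ring opening of a 2H-thiete. C2, C3, S5 and C4 make up the four-membered ring of the reactant, in which C2 and C4 share the double bond and S5 links C4 to C3. The S5-C3 bond breaks. C4-C2 drops to a single bond, while S5-C4 rises to a double bond and C2-C3 rises to a double bond. The product is an open-chain thioaldehyde: C4, with its hydrogen, is the carbon of the carbon-sulfur double bond, and C2 joins that group to the alkene. C3 is now an alkene carbon and has lost its stereocentre. The oxygen on C2 makes this alkene an enol ether, and as drawn the methyl group stands cis to the ethoxy group across C2-C3. As its zero a barrier has the reactant at its lowest located minimum; one level serves throughout, B3LYP-D3(BJ)/def2-SVP, and the energies are electronic; the structures are the gas-phase ones throughout, and a solvent model is laid on them in single-point calculations. For this step the calculation gives a barrier of 24.2 kcal/mol in the gas phase and of 23.6 kcal/mol in a conductor-like polarizable continuum model of toluene, a shift of -0.6 kcal/mol with the change of medium. Among the steps counted for the class, 106 in all, the median of the shifts is -0.6 kcal/mol, and -1.1 kcal/mol to -0.1 kcal/mol is the span of eight in ten; this step, itself counted, lies within that span. If a further step of this class is in question, to get the barrier in the conductor-like model of toluene, take 0.6 kcal/mol off the one in the gas phase, the margin being 0.5 kcal/mol (so far does the span reach from its median); the margin is as wide as the shift scatters in the class and says nothing of a model's accuracy; more than half of the median shift is margin here (0.5 kcal/mol of 0.6 kcal/mol): the direction carries to a further step, the size much less so. For the step at hand, 24.2 kcal/mol less 0.6 kcal/mol gives 23.6 kcal/mol, the very value computed in the conductor-like model of toluene, to the tenth; had nothing been taken off, 0.6 kcal/mol would lie between the two.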